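`C1CCC([C@@H:6]2[N:3]=[CH:9][CH2:5]2)C1`

Which bonds change in this step, and how high is its barrier?

A cyclopentyl group is attached to C6 in `C1CCC([C@@H:6]2[N:3]=[CH:9][CH2:5]2)C1>>C1CCC(/[CH:6]=[N:3]/[CH:9]=[CH2:5])C1`; C6 also bears one hydrogen and is a stereocentre, and no other reacting atom carries a substituent beyond hydrogen.

As drawn, from left to right, this step is a four-electron ring opening of a 1-azetine.

The reactant `[CH:9]1=[N:3][C@@H:6](C2CCCC2)[CH2:5]1` holds a four-membered ring of three carbons and one nitrogen. Around the ring, C6 is joined to N3, N3 to C9, C9 to C5, and C5 back to C6. C9-N3 is the one double bond of this ring. C9 bears one hydrogen, C5 is a methylene carbon with two hydrogens, and N3 bears no hydrogen. The cyclopentyl ring is saturated, none of its atoms carries a label, and it stands unchanged on both sides of the arrow.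

Four bonds change, and all four lie in the small ring. C5-C6 breaks, and it is the one bond lost. C5-C9 rises to a double bond, N3-C6 rises to a double bond, and C9-N3 drops to a single bond. No bond forms between atoms that were apart in the reactant, and every hydrogen stays on its carbon.

The product `[CH2:5]=[CH:9]/[N:3]=[CH:6]/C1CCCC1` is an open chain with two new double bonds. C6 is no longer a stereocentre, and across N3-C6 the cyclopentyl group and C9 are drawn on opposite sides. C5 is now a terminal methylene end.

Counted from the reactant at its lowest located minimum: electronic energies, gas phase, geometries from B3LYP-D3(BJ)/def2-SVP throughout.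

The barrier of this step: 32.1 kcal/mol at B3LYP/def2-SVP; 31.3 kcal/mol at B3LYP-D3(BJ)/def2-SVP; the move, -0.8 kcal/mol.

That move has a median of -0.3 kcal/mol in its class (328 steps computed alike) and runs from -1.3 kcal/mol to +0.3 kcal/mol in eight of ten: this step lies inside that span.

The class's median move, -0.3 kcal/mol, is small: what counts on a next step of this class computed alike is the allowance: the barrier at B3LYP/def2-SVP with the median added came within 1.0 kcal/mol of the barrier at B3LYP-D3(BJ)/def2-SVP in eight of ten or more of these steps.

For this step the sum is 31.8 kcal/mol and the barrier at B3LYP-D3(BJ)/def2-SVP 31.3 kcal/mol: 0.5 kcal/mol apart, within the allowance.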